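In the reaction `COC(=O)c1ccc([C@@:9]2(C)[CH2:4][C:7](=O)[O:1]2)cc1>>COC(=O)c1ccc([C:9](C)=[O:1])cc1.O=[C:7]=[CH2:4]`, two bonds have to break, C4-C9 and O1-C7, and none forms. C4-C7 rises to a double bond, and C9-O1 rises to a double bond. All four of these bonds belong to one ring: the reactant `COC(=O)c1ccc([C@@:9]2(C)[CH2:4][C:7](=O)[O:1]2)cc1` is a lactone whose four-membered ring runs O1, C7, C4, C9 and back to O1. C7 is the carbonyl carbon of the lactone and keeps its exocyclic oxygen on both sides of the arrow. C4 is a methylene carbon bonded to C7 and C9. O1 is the ring oxygen, bonded to C7 and C9. C9 is a quaternary carbon: besides O1 and C4 it carries a methyl group and a benzene ring, and the benzene ring bears a methyl ester group para to C9. C9 is therefore a stereocentre in the reactant. The ester group stands apart from the labelled atoms, and its bonds are drawn unchanged in the product. The two bonds that break are opposite edges of the ring, so the ring divides into two pairs of neighbouring atoms. C9 stays bonded to O1, and this pair leaves as the ketone `COC(=O)c1ccc([C:9](C)=[O:1])cc1`, in which O1 is the carbonyl oxygen and C9 stands between the methyl group and the benzene ring. C9 is no stereocentre in the ketone. C4 stays bonded to C7, and this pair leaves as ketene `[CH2:4]=[C:7]=O`, in which C7 carries two double bonds, one to C4 and one to its own oxygen. One molecule thus gives two. How high is the barrier to this cleavage?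

Each number in a solvent rests on single points at the gas-phase geometries, in electronic energy at B3LYP-D3(BJ)/def2-SVP, and is set against the gas phase; the barrier is counted from the minimum at the reactant end of the path; up to 0.5 kcal/mol counts as about the same. For the cleavage of the lactone, the calculation finds a barrier of 47.5 kcal/mol in the gas phase. The conductor-like model raises the barrier by 0.1 kcal/mol in acetonitrile and raises it by 0.1 kcal/mol in toluene: both count as about the same as in the gas phase. SMD raises the barrier by 0.5 kcal/mol in acetonitrile and raises it by 0.6 kcal/mol in toluene: the first counts as about the same as in the gas phase. Which of the two continuum models is used, the conductor-like one or SMD, moves the barrier by no more than 0.5 kcal/mol for either solvent. The charges are IAO charges. The labelled atoms are the ring atoms of the lactone as drawn, O1, C4, C7 and C9: C4-C9 and O1-C7 break, and C4-C7 and C9-O1 rise to double bonds. At the transition state the labelled atoms bear 0.18 e more charge, signs aside, than at the reactant end of the path. Of every 100 steps computed alike whose labelled atoms bear over 0.10 e more charge, signs aside, at the transition state, acetonitrile in the conductor-like model lowers the barrier in 71, leaves it about the same in 20 and raises it in 9: this step is one of the 20 with about the same barrier; in SMD acetonitrile leaves this step's barrier about the same. This step's gas-phase barrier is better taken from ωB97M-V/def2-TZVP, which on the same geometries gives 54.7 kcal/mol.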